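Look at the two structures the way the forecaster did, with nothing but the drawing in front of you. The forecaster's first thought was that a carboxylic acid group would have to walk across a five-membered ring. Here is the starting material, `C[C:8]1=[N:4][NH:2][C:7](C)([C:1](=O)O)C1`, and here is where it ends, `C[C@:8]1([C:1](=O)O)C[C-:7](C)[NH+:2]=[N:4]1`.

What can you read off the drawing yourself? C1 is the carbon of the acid group. In the reactant it hangs on C7, a saturated ring carbon that also bears a methyl group and is joined to N2. On the other side of the ring methylene lies C8, which bears a methyl group and is drawn with a double bond to N4. In the product the acid group stands on C8. Two bonds are what the drawing demands: C1-C8 forms and C7-C1 breaks. The product is drawn with a negative formal charge on C7 and a positive one on N2. The reacting atoms close a ring of four atoms at the transition state.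

How did the forecaster get from there to a barrier? The forecaster reasoned that no base and no nucleophile would help the group across. It reasoned that the electrons of the old bond would stay on C7 and spread toward N2. The forecaster pictured the product as a charge-separated species that should find nothing around it to stabilise the charges. It thought that the carbonyl oxygen of the migrating group could take up part of the electron pair during the crossing, and that this would help somewhat. The forecaster concluded that giving up a whole carbon-carbon single bond for such a destination should cost a great deal of energy.

And the geometry? The forecaster assumed that the product would lie high above the reactant. It inferred that the transition state should therefore look like the product and come late on the path. The forecaster expected the new bond to be already fairly short and the old bond to be considerably stretched. The migrating carbon should then sit closer to C8 than to C7, in the forecaster's view.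

Now let the calculation speak, geometry before energy. In the reactant you start from C7-C1 measuring 1.54 Å at the reactant end of the path, and the new bond ends as C1-C8 measuring 1.53 Å at the product end of the path. Between these two ends the saddle point shows 1.96 Å for C1-C8 and 2.15 Å for C7-C1 at the transition state. As for the course of the path, along the path the bonds change in one stage.

How far have the two bonds come at that point? You need a convention here: bond orders are Wiberg bond orders in the IAO basis and charges are IAO charges, at B3LYP-D3(BJ)/def2-SVP. On that scale, C1-C8 stands at 52% of its change in bond order at the transition state, and C7-C1 stands at 62% of its change in bond order. The calculation also gives on average the two forming and breaking bonds stand at 57% of their change in bond order, along with a synchronicity of 0.91 at the transition state. The two ring bonds beside the migrating group take part as well: the calculation gives C7-N2 with a bond order of 1.24 at the transition state and C8-N4 with a bond order of 1.31. In the drawing, C7-N2 is single on both sides, while C8-N4 drops to a single bond and N2-N4 rises to a double bond.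

What about the charge on the migrating carbon? The calculation puts 0.51 e on C1 at the reactant end of the path and 0.40 e on C1 at the transition state.

Now the energies, and again a convention comes with them: what follows is electronic energy at ωB97M-V/def2-TZVP on geometries from B3LYP-D3(BJ)/def2-SVP in the gas phase wherever nothing else is named, with each barrier counted from the minimum at the reactant end of the path. How high is the climb? The calculation gives a barrier of 53.6 kcal/mol in electronic energy above the minimum at the reactant end of the path at ωB97M-V/def2-TZVP//B3LYP-D3(BJ)/def2-SVP in the gas phase. And where does the path end? The product side comes out with a reaction energy of 29.2 kcal/mol in electronic energy between the minima at the two ends of the path at ωB97M-V/def2-TZVP//B3LYP-D3(BJ)/def2-SVP in the gas phase.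

That leaves you with the comparison, item by item. On the height of the climb: the blind forecast of 52.0 kcal/mol for the barrier in electronic energy above the minimum at the reactant end of the path at ωB97M-V/def2-TZVP//B3LYP-D3(BJ)/def2-SVP in the gas phase came out 1.6 kcal/mol too low, which counts as a hit. On the new bond: the blind forecast of 1.95 Å for C1-C8 at the transition state came out 0.01 Å too short, which counts as a hit. On the old bond: the forecast of 2.10 Å for C7-C1 came out 0.05 Å too short, which counts as a hit. On the place of the saddle point along the path: the blind forecast that the transition state would be late does not hold: the transition state is central.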